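In `[H]/N=[CH:2]\[C:6](=N\[H])[O:9][CH:7]=O>>N=[C:6]=[O:9].[H]/N=[CH:2]\[CH:7]=O`, C7-C2 has to form, and C6-C2 and C7-O9 have to break. In this step, as in every member of its class, a carbon-carbon bond forms, a carbon-carbon bond breaks, a carbon-oxygen bond breaks and a carbon-oxygen single bond becomes a double bond; the members are steps that start from one molecule, all from two public data sets and recomputed here. Membership goes by the changing bonds and by which of them share an atom, not by what else the molecule bears; the largest member has 10 non-hydrogen atoms.

The reactant, `[H]/N=[CH:2]\[C:6](=N\[H])[O:9][CH:7]=O`, is a single open chain with no ring as drawn. C2 is an imine carbon: it carries one hydrogen, a double bond to a nitrogen that bears a hydrogen, and a single bond to C6. C6 also has a double bond to a nitrogen bearing a hydrogen, and its third bond runs to O9. O9 is the bridging oxygen of an ester link, and on its other side stands C7, a formyl carbon with one hydrogen and a double bond to its own oxygen. C2 and C7 share no bond in the reactant; the path between them runs through C6 and O9. At the saddle point, C2, C6, O9 and C7 are the reacting atoms, and they form a ring of four atoms. The products are two molecules. One is isocyanic acid, `N=[C:6]=[O:9]`, where C6-O9 rises to a double bond and C6 bears O9 and its nitrogen. The other is `[H]/N=[CH:2]\[CH:7]=O`, a two-carbon chain whose new bond is C7-C2: C2 bears its nitrogen, its hydrogen and C7, while C7 bears its hydrogen, its oxygen and C2.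

One level throughout, B3LYP-D3(BJ)/def2-SVP, geometries and harmonic frequencies included; 298.15 K, an ideal gas at 1 atm; in this class one molecule passes through the saddle point; each barrier is taken from the minimum at the reactant end of the path. The Gibbs free energy of activation is the electronic barrier plus the changes in zero-point energy and thermal enthalpy, plus the entropy term, which is minus the temperature times the change in entropy. -3.2 kcal/mol: that is the correction of this step, whose barrier is 75.4 kcal/mol in electronic energy and 72.2 kcal/mol in free energy. In the 101 steps counted for this class the median correction is -2.6 kcal/mol, four in five from -4.7 kcal/mol to -1.3 kcal/mol; this step's correction lies inside that range. For a further step of the class: its electronic barrier less 2.6 kcal/mol, margin 2.1 kcal/mol: enough in at least four of five counted steps. Applied here the rule yields 72.8 kcal/mol, the calculation 72.2 kcal/mol; that leaves 0.6 kcal/mol, which is inside the margin.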